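Two bonds carry this step, and we start with them on the board, in `CC[C:1](=O)[O:3]/[CH:9]=[N:8]/c1ccc(C)cc1>>CC[C:1](=O)[N:8](c1ccc(C)cc1)[CH:9]=[O:3]`: N8-C1 forms and O3-C1 breaks. The propanoyl carbon C1 leaves O3 and ends up on N8, the nitrogen that bears the aryl ring. C9 keeps both of its neighbours: C9-O3 rises to a double bond and C9-N8 drops to a single bond.

As drawn, from left to right, this step is a Mumm rearrangement.

What do we mean, then, when we say the barrier of this step? How high is it, and how far does the figure move when we count another kind of energy, or apply another method to the same structures? And where does the step end up?

We need a convention on the board before we write any energy: the level is ωB97M-V/def2-TZVP//B3LYP-D3(BJ)/def2-SVP in the gas phase, the energies are given in electronic energy and a barrier is counted from the minimum at the reactant end of the path, unless something else is named. The calculation gives a barrier of 19.8 kcal/mol at ωB97M-V/def2-TZVP//B3LYP-D3(BJ)/def2-SVP in the gas phase, in electronic energy, above the minimum at the reactant end of the path. That is our reference entry.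

Now we walk through the kinds of energy, one column each. With zero-point energy counted in, we write a barrier of 18.9 kcal/mol at ωB97M-V/def2-TZVP//B3LYP-D3(BJ)/def2-SVP in the gas phase, in electronic energy with zero-point energy, above the minimum at the reactant end of the path. Setting the two kinds side by side on the geometry's own method, the barrier, counted from the minimum at the reactant end of the path, moves by 0.9 kcal/mol when electronic energy with zero-point energy takes the place of electronic energy at B3LYP-D3(BJ)/def2-SVP in the gas phase: the two values count as about the same. Enthalpy is the next column, and it holds a barrier of 18.7 kcal/mol at ωB97M-V/def2-TZVP//B3LYP-D3(BJ)/def2-SVP in the gas phase, in enthalpy, above the minimum at the reactant end of the path. In the same side-by-side comparison, the barrier, counted from the minimum at the reactant end of the path, falls by 1.1 kcal/mol when enthalpy takes the place of electronic energy at B3LYP-D3(BJ)/def2-SVP in the gas phase.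

The free energy of activation is the Gibbs energy of the saddle point minus that of the reactant, at a chosen temperature and standard state. Our first entry for it is a barrier of 19.1 kcal/mol at ωB97M-V/def2-TZVP//B3LYP-D3(BJ)/def2-SVP in the gas phase, in free energy (harmonic, 1 atm), above the minimum at the reactant end of the path. Beside it we note that the barrier, counted from the minimum at the reactant end of the path, moves by 0.7 kcal/mol when free energy (harmonic, 1 atm) takes the place of electronic energy at B3LYP-D3(BJ)/def2-SVP in the gas phase: the two values count as about the same. A different treatment of the low modes brings us to a barrier of 19.1 kcal/mol at ωB97M-V/def2-TZVP//B3LYP-D3(BJ)/def2-SVP in the gas phase, in free energy (low modes after Grimme, 1 atm), above the minimum at the reactant end of the path. Going back to harmonic modes and moving the standard state, we have a barrier of 19.1 kcal/mol at ωB97M-V/def2-TZVP//B3LYP-D3(BJ)/def2-SVP in the gas phase, in free energy (harmonic, 1 M), above the minimum at the reactant end of the path. With both settings changed at once, we arrive at a barrier of 19.1 kcal/mol at ωB97M-V/def2-TZVP//B3LYP-D3(BJ)/def2-SVP in the gas phase, in free energy (low modes after Grimme, 1 M), above the minimum at the reactant end of the path.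

Next we hold the structures still and change the method. One set of structures, the saddle point and the minima on both sides as optimised at B3LYP-D3(BJ)/def2-SVP, gives a barrier in electronic energy above the minimum at the reactant end of the path in the gas phase of 17.6 kcal/mol at B3LYP-D3(BJ)/def2-SVP, 17.2 kcal/mol at B3LYP-D3(BJ)/6-31G(d), 17.7 kcal/mol at PBE0-D3(BJ)/def2-SVP, 17.2 kcal/mol at PBE0-D3(BJ)/def2-TZVP and 19.8 kcal/mol at ωB97M-V/def2-TZVP. Now we take the methods one at a time against the one that made the geometries. For the smaller basis of the same functional, in electronic energy in the gas phase, the change from B3LYP-D3(BJ)/def2-SVP to B3LYP-D3(BJ)/6-31G(d)//B3LYP-D3(BJ)/def2-SVP moves the barrier, counted from the minimum at the reactant end of the path, by 0.4 kcal/mol: the two values count as about the same. Turning to the other functional, in electronic energy in the gas phase, the change from B3LYP-D3(BJ)/def2-SVP to PBE0-D3(BJ)/def2-SVP//B3LYP-D3(BJ)/def2-SVP moves the barrier, counted from the minimum at the reactant end of the path, by 0.1 kcal/mol: the two values count as about the same. For that functional with the triple-zeta basis, in electronic energy in the gas phase, the change from B3LYP-D3(BJ)/def2-SVP to PBE0-D3(BJ)/def2-TZVP//B3LYP-D3(BJ)/def2-SVP moves the barrier, counted from the minimum at the reactant end of the path, by 0.4 kcal/mol: the two values count as about the same.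

Finally, we follow the path down to its far end. The step ends with a -15.0 kcal/mol reaction energy at ωB97M-V/def2-TZVP//B3LYP-D3(BJ)/def2-SVP in the gas phase, in electronic energy, between the minima at the two ends of the path. The geometry's own method gives a -16.8 kcal/mol reaction energy at B3LYP-D3(BJ)/def2-SVP in the gas phase, in electronic energy, between the minima at the two ends of the path.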